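`C[C@:2]12C[C@H](C3CC3)[C@H:7]([CH:9]=[N:6]1)[N:8]=[N:5]2`

C2 carries a methyl group, C7 a hydrogen, and the ring carbon next to C7 a cyclopropyl group, in the step `C[C@:2]12C[C@H](C3CC3)[C@H:7]([CH:9]=[N:6]1)[N:8]=[N:5]2>>C[C:2]1=[N:6][CH:9]=[CH:7][C@@H](C2CC2)C1.[N:8]#[N:5]`. The step drawn here, read from left to right, is a retro-Diels-Alder loss of dinitrogen from the bicyclic adduct of an azine and an alkene.

How is the reactant `C[C@:2]12C[C@H](C3CC3)[C@H:7]([CH:9]=[N:6]1)[N:8]=[N:5]2` built? C2 and C7 are its two bridgeheads, and three bridges of two atoms each join them: N5 and N8, double-bonded to each other; N6 and C9, also double-bonded; and a methylene carbon on C2 bonded to the cyclopropyl-bearing carbon on C7. Each pair of bridges makes a six-membered ring.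

Which bonds break? C2-N5 and N8-C7 break, and N5 and N8 leave as dinitrogen, `N#N`, with a triple bond between them.

What is new in `C[C:2]1=[N:6][CH:9]=[CH:7][C@@H](C2CC2)C1`? C2-N6 rises to a double bond, C9-N6 drops to a single bond, and C7-C9 rises to a double bond. One six-membered ring remains, of N6 and five carbons. C2 now bears its methyl group, the methylene carbon and N6; C7 bears a hydrogen, C9 and the cyclopropyl-bearing carbon.

The geometries come from B3LYP-D3(BJ)/def2-SVP; the barriers, electronic energies in the gas phase, count from the reactant at its lowest located minimum. -1.3 kcal/mol: by so much this step's barrier moves from B3LYP-D3(BJ)/def2-SVP, 7.3 kcal/mol, to B3LYP-D3(BJ)/def2-TZVP, 6.0 kcal/mol. The class's own record, 376 steps computed alike: a median move of -1.3 kcal/mol, eight of ten from -1.5 kcal/mol to -1.1 kcal/mol: this step lies inside that span. Take the barrier at B3LYP-D3(BJ)/def2-SVP of a next step computed alike and add the median of its class; the barrier at B3LYP-D3(BJ)/def2-TZVP should lie within 0.2 kcal/mol of that: eight of ten or more of the counted steps lay inside. This step's own barriers, 7.3 kcal/mol at B3LYP-D3(BJ)/def2-SVP and 6.0 kcal/mol at B3LYP-D3(BJ)/def2-TZVP, differ by 1.3 kcal/mol; adding the median gives 6.0 kcal/mol and leaves 0.0 kcal/mol: within the allowance. This step is one of the 376 steps counted.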